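`Br[c:7]1[cH:3][cH:8]o[cH:2]1.C[C:9](C=O)=[CH2:5]`

The question: what does replacing the formyl group on C9 of the alkene by a methylsulfonyl group do to the barrier and the transition state of its addition to `Br[c:7]1[cH:3][cH:8]o[cH:2]1`?

The single change is that one group: the formyl member has the alkene `[CH2:5]=[C:9](C)C=O`, the methylsulfonyl member has `[CH2:5]=[C:9](C)S(C)(=O)=O`, and the ring partner is the same in both. The group stands directly on a reacting atom. C9 carries it beside a methyl group, and C9 gains a new bond, C2-C9, while its double bond to C5 drops to a single bond. The other alkene carbon, C5, is a methylene end, and it takes the other new bond, C8-C5. In the ring, C2 and C8 are both bonded to the oxygen, bromine is on C7 beside C2, and C3 lies between C7 and C8. As the two new bonds form, C7-C2 and C8-C3 drop to single bonds and C3-C7 rises to a double bond. At the transition state the reacting atoms C8, C5, C9, C2, C7 and C3 form a ring of six atoms; the calculation has it exo in both members, and s-cis in the formyl member.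

How high is the barrier in each member? Does C2-C9, on the atom that bears the group, respond differently from C8-C5? How evenly do the two bonds form, and where does the step end?

For the barriers, what follows is electronic energy at ωB97M-V/def2-TZVP on geometries from B3LYP-D3(BJ)/def2-SVP in the gas phase wherever nothing else is named, with each barrier counted from the separated molecules. Taken from one member to the other, going from the formyl member to the methylsulfonyl member lowers the barrier in electronic energy above the separated molecules at ωB97M-V/def2-TZVP//B3LYP-D3(BJ)/def2-SVP in the gas phase by 3.0 kcal/mol, from 21.4 kcal/mol to 18.4 kcal/mol.

Now the transition states, bond by bond, where by bond order is meant the Wiberg bond order in the IAO basis, at B3LYP-D3(BJ)/def2-SVP. The group stands on C9. The bond to ask about next is C2-C9. In the optimised structures, C2-C9 at the transition state of the methylsulfonyl member, 2.29 Å, is shorter than that bond at the transition state of the formyl member, 2.54 Å. The partner bond, C8-C5, joins the methylene end to the ring. There, C8-C5 at the transition state of the methylsulfonyl member, 2.00 Å, is longer than that bond at the transition state of the formyl member, 1.89 Å. Inside the formyl transition state, at the transition state of the formyl member, C8-C5 is further along than C2-C9.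

How evenly do the two bonds change? The synchronicity at the transition state of the formyl member, 0.60, is smaller than that at the transition state of the methylsulfonyl member, 0.84. And how far have they come? The mean share of their change in bond order that the two forming bonds have made at the transition state of the formyl member, 42%, and that at the transition state of the methylsulfonyl member, 45%, are about the same. As for the place of the saddle point on the path, the transition state is central in both members.

Where does the step end? Each product has the oxygen bridging C2 and C8, and C9 now carries the methyl group and the varied group on a saturated carbon. For the whole step, the reaction energy in electronic energy between the separate, relaxed molecules of the two sides at ωB97M-V/def2-TZVP//B3LYP-D3(BJ)/def2-SVP in the gas phase for the methylsulfonyl member, -18.4 kcal/mol, is lower than that for the formyl member, -12.9 kcal/mol.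

For comparison, the barrier in electronic energy above the separated molecules at B3LYP-D3(BJ)/def2-SVP in the gas phase for the formyl member, 16.2 kcal/mol, is higher than that for the methylsulfonyl member, 13.0 kcal/mol.

And the C2-C9 distance at the transition state, how does it go with the barrier in this pair?

In this pair the lower barrier in electronic energy above the separated molecules at ωB97M-V/def2-TZVP//B3LYP-D3(BJ)/def2-SVP in the gas phase goes with the shorter C2-C9 distance at the transition state.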